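A: Start with the two structures as drawn, the trifluoromethyl member `O=[C:6]1[O:11][C@H:5]2[CH:2]=[CH:3][C@:4]1(C(F)(F)F)[C:8](C1CC1)=[CH:9]2` and the chloro member `O=[C:6]1[O:11][C@H:5]2[CH:2]=[CH:3][C@:4]1(Cl)[C:8](C1CC1)=[CH:9]2`. The varied group sits on C4, which is also bonded to C3, C6 and C8. C6 is the carbonyl carbon, O11 links it to C5, and C8 bears a cyclopropyl group.

B: What breaks?

A: As drawn in `O=[C:6]1[O:11][C@H:5]2[CH:2]=[CH:3][C@:4]1(C(F)(F)F)[C:8](C1CC1)=[CH:9]2>>O=[C:6]=[O:11].FC(F)(F)[c:4]1[cH:3][cH:2][cH:5][cH:9][c:8]1C1CC1`, C4-C6 and C5-O11 break, carbon dioxide leaves and a substituted benzene remains. The chloro member breaks the same two bonds. The varied group stands directly on an atom of a breaking bond.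

B: What would one expect from the structures alone?

A: The forecaster reasoned that C4 would flatten on the way and that the trifluoromethyl group would gain room. It expected the inductive pull of that group to ease the stretch of C4-C6. The forecaster judged that chlorine would offer only a weak lone-pair benefit. The forecaster concluded that the trifluoromethyl member would have the lower barrier and would lie below the other by a set gap.

B: Energies are given in electronic energy at ωB97M-V/def2-TZVP//B3LYP-D3(BJ)/def2-SVP in the gas phase, unless something else is named, and a barrier is counted from the reactant at its lowest located minimum. On the direction: the blind forecast that the trifluoromethyl member would have the lower barrier does not hold: the barrier in electronic energy above the reactant at its lowest located minimum at ωB97M-V/def2-TZVP//B3LYP-D3(BJ)/def2-SVP in the gas phase for the chloro member, 17.8 kcal/mol, is lower than that for the trifluoromethyl member, 19.1 kcal/mol. The blind forecast of 1.5 kcal/mol for the gap by which the trifluoromethyl member would lie below the other, both barriers taken in electronic energy above the reactant at its lowest located minimum at ωB97M-V/def2-TZVP//B3LYP-D3(BJ)/def2-SVP in the gas phase, came out 2.8 kcal/mol too large.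

A: Between the two members, the barrier in electronic energy above the reactant at its lowest located minimum at ωB97M-V/def2-TZVP//B3LYP-D3(BJ)/def2-SVP in the gas phase of the trifluoromethyl member lies 1.3 kcal/mol above that of the chloro member.

B: Now the transition states?

A: Here the charges are IAO charges and the bond orders are of Wiberg's kind, in the IAO basis, at B3LYP-D3(BJ)/def2-SVP. The transition state is early in both members.

B: How far have the two breaking bonds come in each member?

A: C5-O11 is further along than C4-C6 at the transition state of the trifluoromethyl member, and at the transition state of the chloro member, C5-O11 is further along than C4-C6.

B: And set side by side?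

A: The two members are about the same in the share of its change in bond order that C4-C6 has made, the share of its change in bond order that C5-O11 has made, the charge on C5, the charge on O11 and the charge on C6, all at the transition state.

B: C4 carries the varied group. What charge does it hold?

A: The charge on C4 at the transition state of the trifluoromethyl member, -0.10 e, is more negative than that at the transition state of the chloro member, -0.05 e.

B: Where does the step end?

A: The reaction energy in electronic energy between the separate, relaxed molecules of the two sides at ωB97M-V/def2-TZVP//B3LYP-D3(BJ)/def2-SVP in the gas phase for the chloro member, -46.4 kcal/mol, is lower than that for the trifluoromethyl member, -44.3 kcal/mol.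

B: What do the two barriers look like with the method used for the geometries?

A: The barrier in electronic energy above the reactant at its lowest located minimum at B3LYP-D3(BJ)/def2-SVP in the gas phase for the chloro member, 13.0 kcal/mol, is lower than that for the trifluoromethyl member, 14.2 kcal/mol.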